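I start where the forecaster started. The forecaster thought of a ring closure between a three-atom unit and an alkene, done in a single transition state. I write the two molecules down: partner A is `C=CC[N+:5](=[CH2:7])[O-:4]`, which bears O4, N5 and C7, and partner B is `[CH2:3]=[CH:8][N+](=O)[O-]`, which bears C3 and C8. From the drawing, C7-C8 forms and O4-C3 forms, and the ring of the product has five atoms.

Now the forecaster's reasoning, kept short. The forecaster judged partner A to be the nucleophilic side, and it thought that O4 would be its most nucleophilic end. The forecaster pictured partner B as the electrophilic side, and it reasoned that C3 would be the site open to attack. It expected the oxygen-carbon contact to be the tighter of the two at the saddle point, and it expected the carbon-carbon contact to be still long there. The forecaster argued that well-paired partners should meet only a low electronic barrier. It reasoned that bringing two free molecules into one should add a cost in free energy, so the barrier was expected to sit above that electronic one. The forecaster concluded that the transition state would be early.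

That is all the structures gave. I move on to the calculation and begin with geometry. What kind of path is it? The path runs in one stage. The saddle point is endo, with a ring of five reacting atoms, and it carries a single imaginary frequency of 395i cm-1.

I take the carbon-carbon contact. The optimised structure has C7-C8 measuring 2.24 Å at the transition state. On this distance, the forecast of 2.50 Å for C7-C8 is 0.26 Å longer than the calculated value.

Next the oxygen-carbon contact. Here I find O4-C3 measuring 1.90 Å. The forecast of 2.05 Å for O4-C3 is 0.15 Å longer than the calculated value and counts as a hit.

How far has the bonding come? I need a convention before I look: charges are IAO charges and bond orders are Wiberg bond orders in the IAO basis, at B3LYP-D3(BJ)/def2-SVP. With that fixed, C7-C8 has covered 33% of the way to its product bond order at the transition state, and O4-C3 has covered 47% of the way to its product bond order. For the pair as a whole, the two forming bonds have made 40% of their change in bond order on average. As for where the saddle point sits along the path, the blind forecast that the transition state would be early does not hold: the transition state is central.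

I also want the flow of charge between the two molecules. In the calculation, partner A has given up 0.14 e of charge at the transition state.

Now the energies. One convention again, and I state it once: barriers are counted from the separated molecules; unless something else is named they are given in free energy (harmonic, 1 M), in the gas phase, at ωB97M-V/def2-TZVP//B3LYP-D3(BJ)/def2-SVP. I look at the product side before the climb. The ring closure comes with a -21.0 kcal/mol reaction energy in free energy (harmonic, 1 M) between the separate, relaxed molecules of the two sides at ωB97M-V/def2-TZVP//B3LYP-D3(BJ)/def2-SVP in the gas phase.

Then the electronic breakdown of the climb. The 14.3 kcal/mol of electronic energy to distort partner A, the 11.4 kcal/mol of electronic energy to distort partner B and the electronic interaction energy of -29.1 kcal/mol between them add up to the barrier of -3.4 kcal/mol in electronic energy above the separated molecules at B3LYP-D3(BJ)/def2-SVP in the gas phase.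

The last question is how high the climb is in free energy. The computed profile has a barrier in free energy (harmonic, 1 M) above the separated molecules at ωB97M-V/def2-TZVP//B3LYP-D3(BJ)/def2-SVP in the gas phase that comes to 16.5 kcal/mol. Set against that number, the blind forecast of 19.0 kcal/mol for the barrier in free energy (harmonic, 1 M) above the separated molecules at ωB97M-V/def2-TZVP//B3LYP-D3(BJ)/def2-SVP in the gas phase lies 2.5 kcal/mol over the calculated value.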